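`O=[N+]([O-])[C:4](CCCC/[CH:8]=[CH:6]/[CH:1]=[CH2:9])=[CH2:2]`

A nitro group sits on C4 in the reactant of `O=[N+]([O-])[C:4](CCCC/[CH:8]=[CH:6]/[CH:1]=[CH2:9])=[CH2:2]>>O=[N+]([O-])[C@@:4]12CCCC[C@H:8]1[CH:6]=[CH:1][CH2:9][CH2:2]2`. The step drawn here, read from left to right, is an intramolecular Diels-Alder reaction. The reactant is an open chain. C4 is double-bonded to C2, a methylene end, and a tether of four methylene groups runs from C4 to C8. C8 is double-bonded to C6, C6 is single-bonded to C1, and C1 is double-bonded to C9, the second methylene end. Each of C8, C6 and C1 bears one hydrogen. The product is a bicycle of two six-membered rings that share the C4-C8 bond. Two bonds are new on the product side: C9-C2 joins the two methylene ends, and C8-C4 joins the two ends of the tether. One ring consists of C4, C8, C6, C1, C9 and C2; the other consists of C4, C8 and the four tether carbons. C2-C4 drops to a single bond, as do C9-C1 and C6-C8, and C1-C6 rises to a double bond. In the product, C4 is bonded to the nitrogen of the nitro group and to three carbons, and C8 is bonded to one hydrogen and three carbons. Both are drawn as stereocentres. Both levels are run on one set of geometries, from B3LYP-D3(BJ)/def2-SVP; each reaction energy is taken between the reactant and the product, each at its lowest located minimum; the energies are electronic, in the gas phase. The reaction energy of this step is -41.2 kcal/mol at M06-2X/def2-TZVP, -44.0 kcal/mol at ωB97M-V/def2-TZVP: a shift of -2.8 kcal/mol. Among the 360 steps counted for this class, the same change of level shifts the reaction energy by -3.2 kcal/mol in the median, by -4.0 kcal/mol to -2.5 kcal/mol in eight of ten; among those counted, this step lies inside that span. On a further step of the class, the estimate of the reaction energy at ωB97M-V/def2-TZVP is the value at M06-2X/def2-TZVP less 3.2 kcal/mol, allowing 0.8 kcal/mol, that span's farthest reach from its median; what the margin covers is the shift's spread among the counted steps, not the error of either level. For this step the rule yields -41.2 kcal/mol less 3.2 kcal/mol, that is -44.4 kcal/mol; at ωB97M-V/def2-TZVP the calculation gives -44.0 kcal/mol; the two values lie 0.4 kcal/mol apart, inside the margin.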